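One bond has to be made and one broken in `CCOC(=O)/[CH:2]=[CH:4]/[CH2:5][N:8]=[N+:9]=[N-:3]>>CCOC(=O)[C@H:2]([CH:4]=[CH2:5])[N:3]=[N+:9]=[N-:8]`: N3-C2 forms and N8-C5 breaks. The step drawn here, read from left to right, is a [3,3]-sigmatropic shift of an allylic azide (Winstein rearrangement). The reactant is the ethyl ester of a four-carbon acid, and its carbon chain runs from the ester carbonyl carbon through C2 and C4 to C5. C2 and C4 are joined by the carbon-carbon double bond, drawn with the E configuration, and each of the two carries one hydrogen. C5 is a methylene carbon, and it holds the azide group through N8. The azide group is a chain of three nitrogens, N8, N9 and N3, with the positive formal charge on N9 and the negative formal charge on the terminal N3.

In the product the same three nitrogens are attached the other way round. N3 is now the atom on carbon, N8 is the terminal atom with the negative formal charge, and N9 keeps the positive one. The azide group is drawn with two double bonds on both sides of the arrow, and its atoms change places at its two ends. In the carbon chain, C5-C4 rises to a double bond and C4-C2 drops to a single bond, so C4 and C5 end up as a vinyl group with a methylene end.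

At the reacting atoms the substituents are few. The ester group sits directly on C2, the carbon that receives N3. C4 bears a hydrogen, and C5 bears two hydrogens besides N8. In the product C2 carries four different groups, namely a hydrogen, the ester group, the vinyl group and the azide group, and it is drawn as a stereocentre with one defined configuration. The reacting atoms are the six atoms C2, C4, C5, N8, N9 and N3, and the transition state that joins the two structures has the ester carbonyl group s-cis to the reacting C4-C2 double bond. At B3LYP-D3(BJ)/def2-SVP in the gas phase: electronic energies, counted from the minimum at the reactant end of the path; a bond's progress is the share made of its change in Wiberg bond order between the path's two ends. 26.8 kcal/mol is the barrier, +6.5 kcal/mol the reaction energy. The saddle point has N3-C2 at 2.08 Å (bond order 0.38) and N8-C5 at 2.17 Å (bond order 0.32). 54%: so far, on the mean, the two forming and breaking bonds have come at the saddle point; over 47 steps of the class, computed alike, the median is 53%, and the middle eight tenths run from 50% to 54%: this step lies at the upper edge of that span, within a point of its end. Cut in two at their median reaction energy, +3.7 kcal/mol, these steps part so: the less uphill half has its saddle points at a median of 50%, the other half at 54%: in this class the bonds have come less far at the saddle points of the less uphill steps; this step is of the more uphill half. From class to class: of the 154 classes computed alike, the third whose median reaction energies are the most downhill (-108.0 kcal/mol to -35.0 kcal/mol) has its classes' saddle points at a median of 26%, the middle third 39%, the third at the uphill end (-10.0 kcal/mol to +38.3 kcal/mol) 51%; this step's class, at +3.7 kcal/mol, is of the last third; for related steps textbooks know this direction, the more downhill the earlier the saddle point, as the Hammond postulate. Over the steps of this step's class the bond in N3-C2's place is the further along at the saddle point in 0 of every 100, the one in N8-C5's place in 94; in 6 the two are level or no call can be made; in this step N8-C5 is the further along. In this step's class the bonds have come within 3 points of the class's median in eight of ten or more of the steps: so much to allow for on a next step of the class; less far the less uphill that next step is.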